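`CO[C-:3]([CH:2]=[CH2:5])[N+:9]#[C:4]C>>CO[C:3]1=[CH:2][CH2:5][C:4](C)=[N:9]1`

`CC[C-:3]([CH:2]=[CH2:5])[N+:9]#[C:4]C>>CC[C:3]1=[CH:2][CH2:5][C:4](C)=[N:9]1`

Read from left to right, both reactions drawn here are of one class: each is a 1,5-electrocyclisation of a C-vinyl nitrile ylide.

What stays the same in the methoxy member and the ethyl member is the reacting skeleton. Each reactant is an open chain: a vinyl group, made of C2 and its methylene end C5, stands on C3, which carries the formal negative charge. C3 is bonded to N9, which carries the formal positive charge and is triply bonded to C4, and C4 bears a methyl group. In both reactions one bond forms, C4-C5, and no bond breaks. In the same step C2-C5 drops to a single bond, C4-N9 drops to a double bond and C3-C2 rises to a double bond. The one group that is changed stands on C3: methoxy, bonded through oxygen, in the methoxy member; ethyl, bonded through carbon, in the ethyl member. C3 is no end of the new bond: its neighbours C2 and N9 carry the ends C5 and C4. The products are neutral five-membered rings of four carbon atoms and one nitrogen atom; the changed group and the methyl group stand on the two ring carbons bonded to nitrogen.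

Every barrier below is an electronic energy at B3LYP-D3(BJ)/def2-SVP; gaps of 1.0 kcal/mol or less are left uncalled; a barrier means, for both members, the height above the reactant at its lowest located minimum; both media are asked on one set of geometries, optimised in the gas phase. The methoxy member comes to a barrier of 10.1 kcal/mol in the gas phase, the ethyl member to one of 13.2 kcal/mol, a gap of 3.1 kcal/mol with the methoxy member as the lower. The barriers in a conductor-like polarizable continuum model of toluene are 10.0 kcal/mol for the methoxy member and 13.0 kcal/mol for the ethyl member; the gap is 3.0 kcal/mol, and the lower barrier is the methoxy member's. Between the gas phase and the conductor-like model of toluene the two barriers move by -0.1 kcal/mol (the methoxy member) and -0.2 kcal/mol (the ethyl member); taken as the ethyl member's barrier less the methoxy member's, the gap is +3.1 kcal/mol in the gas phase and +3.0 kcal/mol in the conductor-like model of toluene, a move of 0.1 kcal/mol. Taking the counted pairs of the class together, 112 pairs of 98 reactions, a gap moves by 0.1 kcal/mol in the median where a barrier moves by 0.1 kcal/mol (sizes alone), and by 0.3 kcal/mol or less in eight pairs of ten; counted over the 57 pairs whose gap is called in the gas phase: the same order in the conductor-like model of toluene in 53, the other order in none, too close to call in 4; this pair is one of those counted. With a further pair of the class in view, the gap in the gas phase stands for the gap in the conductor-like model of toluene, give or take 0.3 kcal/mol in eight cases of ten; against a gap's 0.1 kcal/mol, a barrier's own median move is 0.1 kcal/mol: no more; these numbers leave aside how near the continuum model comes to the truth. With 0.1 kcal/mol, the move of this pair's gap lies within the 0.3 kcal/mol that eight of ten keep; the methoxy member has the lower barrier in the gas phase and in the conductor-like model of toluene alike: the order holds.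

How often such an estimate holds was counted on some computed cases of the class; for further cases it may hold less often.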